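`CCOc1cc[c:2]([N+:1]#[C-:8])cc1`

A benzene ring carries two groups para to each other: an ethoxy group and an isocyano group. The isocyano group is bound to the ring through its nitrogen, N1, and ends in the carbon C8, which bears no further substituent. The ring carbon that holds N1 is C2, and both ring carbons next to C2 carry hydrogen alone. The ethoxy group stands on the ring carbon opposite C2, three ring bonds away, and its oxygen is bound to none of the labelled atoms. As drawn, N1 bears a formal positive charge and C8 a formal negative charge.

The reaction is `CCOc1cc[c:2]([N+:1]#[C-:8])cc1>>CCOc1cc[c:2]([C:8]#[N:1])cc1`. Reactant and product hold the same atoms, so this is an isomerisation. The six-membered ring stays intact, as does the ethoxy group. What changes is the attachment of the ring to the two-atom group: in the product C2 is bound to C8, and N1 is the terminal atom, so the group has become a cyano group. N1 and C8 are joined by a triple bond on both sides of the arrow. The bond changes all lie at C2: C2-C8 forms and C2-N1 breaks. C2 is bound to one of the two atoms in each drawn structure, and it keeps the same number of neighbours. The product is drawn with no formal charge on any atom. The question for this step is how high the saddle point stands between these two structures.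

Energies are electronic, at B3LYP-D3(BJ)/def2-SVP; the barrier is counted from the minimum at the reactant end of the path; each number in a solvent rests on single points at the gas-phase geometries and is set against the gas phase; 0.5 kcal/mol or less counts as about the same. The step in question carries the ring carbon C2 from N1 to C8. For this step the calculation finds a barrier of 41.5 kcal/mol in the gas phase. In the conductor-like model acetonitrile raises the barrier by 0.1 kcal/mol and toluene leaves it unchanged to the tenth of a kcal/mol: both count as about the same as in the gas phase. In SMD acetonitrile lowers the barrier by 0.7 kcal/mol and toluene lowers it by 0.4 kcal/mol: the second counts as about the same as in the gas phase. The two continuum models part most for acetonitrile: SMD gives a barrier 0.8 kcal/mol lower than the conductor-like model. The charges are IAO charges. In the drawn structures C2 is the ring carbon para to the ethoxy group, N1 is the nitrogen and C8 the carbon of the isocyano group, and at these atoms C2-N1 breaks and C2-C8 forms. The labelled atoms bear about as much charge, whatever its sign, at the transition state as at the reactant end of the path. Take 100 steps computed alike whose labelled atoms bear about as much charge, signs aside, at the transition state: acetonitrile in the conductor-like model lowers the barrier in 51 of them, leaves it about the same in 33 and raises it in 16; this step is among the 33 with about the same barrier; in SMD acetonitrile lowers this step's barrier.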